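How much does it cost to go from left to right in `COc1ccc(-c2cnc[c:8]([N:3]=[N+:9]=[N-:1])[n:4]2)cc1>>COc1ccc(-c2cnc[c:8]3[n:3][n:9][n:1][n:4]23)cc1`, and what does the transition state look like on the way?

Good question, and we can take it the way somebody with only the drawing would. Let me begin where the forecaster began. The forecaster thought that the straight azide chain would have to bend and lose some of its delocalization before any new bond could repay the cost.

Here is the drawing in words. On the left, the azide hangs on C8 of a six-membered ring that holds two nitrogens, and one of these, N4, is the direct neighbour of C8. The chain runs from C8 through N3 and N9 to N1, which is its free end. The carbon on the other side of N4 bears the para-methoxyphenyl group. On the right, N1 is bonded to N4, and a new five-membered ring of C8, N3, N9, N1 and N4 is fused to the six-membered one. One bond is drawn as forming, N4-N1, and none is drawn as breaking. As drawn, from left to right, this step is an azide-tetrazole ring closure.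

Now back to the forecaster's reasoning about the height of the climb. The forecaster reasoned that two ring nitrogens would leave the lone pair on N4 a modest nucleophile, so the closure should not be especially easy. The forecaster argued that the same electron-poor ring should make N1 readier to accept electrons. It also expected the new fused ring to bring some stabilization. The forecaster reasoned that the para-methoxyphenyl group should push in some electron density, but that the effect would be remote and small. The forecaster assumed that turning the azide toward N4 would cost a little, and that this cost would count in the barrier. The forecaster guessed one figure for the barrier from these costs.

The transition state came next in that reasoning. The forecaster pictured N4 and N1 roughly midway between their contact in the reactant and their final bond, with the azide chain partly bent. The forecaster concluded that the transition state would be central on the path.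

Now we can go through the calculation item by item, beginning with the geometry. The optimised transition state has N4-N1 at 1.95 Å at the transition state. The forecast of 2.05 Å for N4-N1 turned out 0.10 Å too long, which counts as a hit. For comparison, the closed ring has N4-N1 at 1.35 Å at the product end of the path.

Bond orders tell us how the electrons have moved at that saddle point. Bond orders are Wiberg bond orders in the IAO basis and charges are IAO charges, at B3LYP-D3(BJ)/def2-SVP. The new link carries an N4-N1 bond order of 0.48 at the transition state, and the chain from C8 outward shows a C8-N3 bond order of 1.20 and an N9-N1 bond order of 2.05. How far has the closure come by then? N4-N1 stands at 39% of its change in bond order. The blind forecast that the transition state would be central does not hold: this is an early transition state. Along the path the bonds change in one stage.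

Next, the charges on the two nitrogens that join. The ring nitrogen carries -0.31 e on N4 at the reactant end of the path, then -0.17 e on N4 at the transition state. The azide end carries -0.13 e on N1 at the reactant end of the path, then -0.09 e on N1 at the transition state.

That leaves the energies, and here a convention is needed. Unless the sentence names something else, read every energy as electronic energy at ωB97M-V/def2-TZVP on geometries from B3LYP-D3(BJ)/def2-SVP in the gas phase and every barrier as measured from the reactant at its lowest located minimum. The step as a whole comes to a -2.2 kcal/mol reaction energy in electronic energy between the reactant and the product, each at its lowest located minimum at ωB97M-V/def2-TZVP//B3LYP-D3(BJ)/def2-SVP in the gas phase.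

Then there are the surroundings, tried in four continuum models. For the first, the barrier, counted from the reactant at its lowest located minimum, moves by 0.5 kcal/mol on the way from the gas phase into a conductor-like polarizable continuum model of toluene, at B3LYP-D3(BJ)/def2-SVP, in electronic energy: the two values count as about the same. In the second, the barrier, counted from the reactant at its lowest located minimum, falls by 1.1 kcal/mol on the way from the gas phase into the SMD (solvation model based on density) continuum model of toluene, at B3LYP-D3(BJ)/def2-SVP, in electronic energy. In the third, the barrier, counted from the reactant at its lowest located minimum, moves by 0.9 kcal/mol on the way from the gas phase into a conductor-like polarizable continuum model of acetonitrile, at B3LYP-D3(BJ)/def2-SVP, in electronic energy: the two values count as about the same. In the fourth, the barrier, counted from the reactant at its lowest located minimum, falls by 1.7 kcal/mol on the way from the gas phase into the SMD (solvation model based on density) continuum model of acetonitrile, at B3LYP-D3(BJ)/def2-SVP, in electronic energy.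

Last comes the climb itself across five methods, where the barrier in electronic energy above the reactant at its lowest located minimum in the gas phase, always with the saddle point and the minima on both sides as optimised at B3LYP-D3(BJ)/def2-SVP, comes to 21.0 kcal/mol at B3LYP-D3(BJ)/def2-SVP, 23.6 kcal/mol at M06-2X/def2-TZVP, 19.8 kcal/mol at PBE0-D3(BJ)/def2-TZVP, 22.1 kcal/mol at ωB97X-D/def2-TZVP and 20.4 kcal/mol at ωB97M-V/def2-TZVP. The blind forecast of 23.0 kcal/mol for the barrier in electronic energy above the reactant at its lowest located minimum at ωB97M-V/def2-TZVP//B3LYP-D3(BJ)/def2-SVP in the gas phase turned out 2.6 kcal/mol too high.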